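What could the forecaster see? It had the structures and the bonds that change, and no number of the calculation. The step is `C[Si](C)(C)O[C:4](=[CH2:9])[O:2][CH2:8]/[CH:7]=[CH:3]/C=O>>C[Si](C)(C)O[C:4]([CH2:9][C@H:3](C=O)[CH:7]=[CH2:8])=[O:2]`.

The step drawn here, read from left to right, is a Claisen-type [3,3]-sigmatropic rearrangement of an allyl vinyl or allyl aryl ether, sulfide or amine.

On the left, C4 carries a double bond to C9, a trimethylsilyloxy group and O2. From O2 the chain runs through C8 and C7 to C3. C7 and C3 share a double bond, and C3 bears the formyl group. In the step C9-C3 forms and O2-C8 breaks. C4-O2 rises to a double bond and C9-C4 drops to a single bond. C8-C7 rises to a double bond and C7-C3 drops to a single bond. All of that can be read from the drawing. What cannot be read from it is the height of the barrier, the length of either changing bond at the saddle point, or how far the reacting atoms have travelled there.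

The forecaster reasoned that the two oxygens on C4 would push electron density onto C9. It mistook C3 for the end of the alkene that the formyl group leaves electron-poor, which is in fact the β carbon, C7. On that premise it saw a match of polarity, which it thought should help the step. The forecaster judged that the boat shape of the ring would add a penalty to the barrier. Both points should go into one figure for the barrier. The forecaster expected both partial bonds at the saddle point to be long. It reasoned that C9-C3 would be stretched well beyond a full bond and that O2-C8 would be stretched as well. It judged bond making and bond breaking to be comparably advanced. The forecaster concluded that the transition state should be central.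

What has to be established before anything is measured? A sceptic asks whether there is a true saddle point at all. The optimised structure has a single imaginary frequency of 393i cm-1. The path runs in one stage.

Which energy is meant, and from where is it counted? The setting, unless another is named: electronic energy, PBE0-D3(BJ)/def2-TZVP//B3LYP-D3(BJ)/def2-SVP, the gas phase, with a barrier measured from the minimum at the reactant end of the path. This step's numbers are for its boat transition state, which lies above the chair. How high is the climb, and how much hangs on the choice of functional? Keeping the structures of the saddle point and of the minima on both sides as B3LYP-D3(BJ)/def2-SVP gave them, the barrier in electronic energy above the minimum at the reactant end of the path in the gas phase is 21.8 kcal/mol at B3LYP-D3(BJ)/def2-SVP, 20.0 kcal/mol at B3LYP-D3(BJ)/6-31G(d), 28.6 kcal/mol at M06-2X/6-31G(d), 28.9 kcal/mol at ωB97X-D/def2-SVP and 24.2 kcal/mol at PBE0-D3(BJ)/def2-TZVP. The blind forecast of 26.0 kcal/mol for the barrier in electronic energy above the minimum at the reactant end of the path at PBE0-D3(BJ)/def2-TZVP//B3LYP-D3(BJ)/def2-SVP in the gas phase turned out 1.8 kcal/mol too high, which counts as a hit.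

Does a continuum medium disturb that answer? At B3LYP-D3(BJ)/def2-SVP, in electronic energy, the SMD (solvation model based on density) continuum model of toluene in place of the gas phase moves the barrier, counted from the reactant at its lowest located minimum, by 0.3 kcal/mol: the two values count as about the same. At B3LYP-D3(BJ)/def2-SVP, in electronic energy, the SMD (solvation model based on density) continuum model of acetonitrile in place of the gas phase moves the barrier, counted from the reactant at its lowest located minimum, by 0.2 kcal/mol: the two values count as about the same. And what lies at the other end of the path? The step closes with a reaction energy of -29.1 kcal/mol at PBE0-D3(BJ)/def2-TZVP//B3LYP-D3(BJ)/def2-SVP in the gas phase, in electronic energy, between the minima at the two ends of the path.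

Now the geometry, one bond at a time. What of the forming carbon-carbon bond? The path has C9-C3 at 2.54 Å at the transition state, against C9-C3 at 1.54 Å at the product end of the path. The blind forecast of 2.25 Å for C9-C3 at the transition state turned out 0.29 Å too short. And the breaking carbon-oxygen bond? The path starts from O2-C8 at 1.41 Å at the reactant end of the path and reaches O2-C8 at 1.89 Å at the transition state. The forecast of 1.95 Å for O2-C8 turned out 0.06 Å too long, which counts as a hit.

Lengths alone leave open how far each bond has changed, and that needs a measure. By bond order is meant the Wiberg bond order in the IAO basis, by charge the IAO charge, at B3LYP-D3(BJ)/def2-SVP. The two bonds that form and break come out with C9-C3 with a bond order of 0.21 at the transition state and O2-C8 with a bond order of 0.46. Around C4 the ring has C4-O2 with a bond order of 1.30 and C9-C4 with a bond order of 1.47. Around C7 it has C8-C7 with a bond order of 1.34 and C7-C3 with a bond order of 1.53.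

What happens on the atoms of the breaking bond? Oxygen goes from a charge of -0.35 e on O2 at the reactant end of the path to a charge of -0.44 e on O2 at the transition state. Its partner goes from a charge of -0.04 e on C8 at the reactant end of the path to a charge of -0.11 e on C8 at the transition state.

Which bond moves first along the path? Along the path O2-C8 changes before C9-C3. The motion at the saddle point can be checked as well: C9-C3 makes up 31% of the stretching of the two forming and breaking bonds in the imaginary mode, and O2-C8 makes up 69% of the stretching of the two forming and breaking bonds in the imaginary mode.

One question remains: where on the path does the saddle point stand? C9-C3 stands at 21% of its change in bond order at the transition state, and O2-C8 stands at 51% of its change in bond order. Bond breaking is thus further ahead of bond making than the forecaster expected when it judged them comparably advanced. On average the two forming and breaking bonds stand at 36% of their change in bond order. The blind forecast that the transition state would be central does not hold: the saddle point is early.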